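Start with what the forecaster could see, and what was hidden from it. It could see the two drawn structures, `O[c:8]1[cH:7][cH:9][cH:6][n:5]1[CH3:2]` and `O[C@:8]1([CH3:2])[CH:7]=[CH:9][CH:6]=[N:5]1`, the list of bonds that change, and the method to be used. It saw no energy, no distance and no bond order. You are in the same position when you meet a reaction on the page, so read the drawing with me.

What happens to the atoms? The methyl carbon C2 sits on the ring nitrogen N5 in the reactant. In the product it sits on C8, the ring carbon next to N5 that carries the hydroxyl group. C2-N5 breaks and C2-C8 forms. The ring has five members on both sides, and in the product C8 has four single bonds and is a stereocentre. N5-C6 rises to a double bond.

How did the forecaster get from there to its guesses? The forecaster pictured the methyl carbon bridging N5 and C8, partly bonded to both. It reasoned that the ring would give up its cyclic delocalisation on the way up, since the lone pair of the nitrogen would be drawn into the new double bond. The forecaster argued that the bond to be broken should be a strong single bond, and that a methyl group should bridge poorly next to a hydrogen atom. It thought that the lone pair of the hydroxyl oxygen could help at C8, but that this help would offset only part of the cost. A high barrier was therefore expected. The forecaster judged that the product should lie clearly above the reactant, so it expected a transition state on the product side, a late one. For the distances it expected the forming bond to be somewhat the shorter of the two, with the breaking bond stretched beyond its normal length.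

Now to the calculation, and geometry comes before energy. Where does the methyl carbon begin and end? The optimised reactant has C2-N5 at 1.45 Å at the reactant end of the path, and the far end of the path has C2-C8 at 1.54 Å at the product end of the path. Between these lies the saddle point, which shows C2-C8 at 2.02 Å at the transition state. On that distance, the forecast of 1.98 Å for C2-C8 is 0.04 Å shorter than the calculated value and counts as a hit. The old bond to nitrogen comes next, and the same structure has C2-N5 at 1.96 Å. The forecast of 2.05 Å for C2-N5 is 0.09 Å longer than the calculated value and counts as a hit. The guess that the forming bond would be the shorter of the two does not hold, though: C2-C8 is the longer.

How far have the two bonds come by then? You need a convention for that question: bond orders are Wiberg bond orders in the IAO basis and charges are IAO charges, at B3LYP-D3(BJ)/def2-SVP. The computed bond orders show C2-C8 with a bond order of 0.39 at the transition state and C2-N5 with a bond order of 0.44. Turned into progress, C2-C8 has made 40% of its change in bond order, and C2-N5 has made 56% of its change in bond order. You can also ask for one figure covering both: on average the two forming and breaking bonds stand at 48% of their change in bond order. As for where the saddle point stands on the path, the blind forecast that the transition state would be late does not hold: this is a central transition state.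

How does the path look as a whole? Here the path runs in one stage, and the bond changes come with a synchronicity of 0.84 at the transition state.

That leaves the energies, and they need a convention too: the level is ωB97M-V/def2-TZVP//B3LYP-D3(BJ)/def2-SVP in the gas phase and the energies are given in electronic energy, unless something else is named; a barrier is counted from the minimum at the reactant end of the path. Between the two ends the calculation finds a 10.2 kcal/mol reaction energy in electronic energy between the minima at the two ends of the path at ωB97M-V/def2-TZVP//B3LYP-D3(BJ)/def2-SVP in the gas phase. How high is the climb? The methyl shift has a barrier of 58.7 kcal/mol in electronic energy above the minimum at the reactant end of the path at ωB97M-V/def2-TZVP//B3LYP-D3(BJ)/def2-SVP in the gas phase. For the height of that climb, the blind forecast of 58.0 kcal/mol for the barrier in electronic energy above the minimum at the reactant end of the path at ωB97M-V/def2-TZVP//B3LYP-D3(BJ)/def2-SVP in the gas phase lies 0.7 kcal/mol under the calculated value and counts as a hit.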